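As drawn in `Brc1ccc([S@:8](=[O:3])[S:7][CH2:9]c2ccccc2)cc1>>Brc1ccc([S:8][OH:3])cc1.c1ccc([CH:9]=[S:7])cc1`, S8 carries three groups: the terminal oxygen O3, a benzene ring with a bromine para to S8, and S7. S7 is divalent, joined to S8 on one side and to the methylene carbon C9 on the other. C9 bears an unsubstituted phenyl ring and two hydrogens, one of which is named H9. S8 is the one atom of the reactant drawn with a defined configuration. Along the chain of connections, O3 is separated from C9 by the two sulfur atoms, and H9 stands at the far end of that chain from O3.

As drawn, from left to right, this step is a syn elimination of a thiosulfinate over five centres, giving a thiocarbonyl compound and a sulfenic acid.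

H9 passes from carbon to oxygen: the H9-C9 bond breaks and the H9-O3 bond forms. The S7-S8 bond also breaks, and this parts the molecule into two fragments. The sulfur-oxygen bond is drawn double in the reactant and single in the product. The C9-S7 bond rises to a double bond. New in the sulfenic acid `[OH:3][S:8]c1ccc(Br)cc1` is the hydroxyl group on S8, with O3 as its oxygen and H9 as its hydrogen; S8 now bears two groups, and no configuration is drawn there. New in the thiocarbonyl compound `[S:7]=[CH:9]c1ccccc1` is the terminal sulfur S7, whose one neighbour is C9.

Counted from the reactant at its lowest located minimum: electronic energies, gas phase, geometries from B3LYP-D3(BJ)/def2-SVP throughout. At B3LYP-D3(BJ)/def2-SVP this step's barrier is 14.6 kcal/mol, at ωB97M-V/def2-TZVP 26.5 kcal/mol: a move by +11.9 kcal/mol. In its class 96 steps are computed alike, median move +10.6 kcal/mol; eight of ten moves range from +9.5 kcal/mol to +11.8 kcal/mol: this step lies over the upper end of that span. Take the barrier at B3LYP-D3(BJ)/def2-SVP of a next step computed alike and add the median of its class; the barrier at ωB97M-V/def2-TZVP should lie within 1.2 kcal/mol of that: the sum lay that near in eight of ten or more of the steps counted. The bare distance between this step's two barriers is 11.9 kcal/mol; the sum comes to 25.2 kcal/mol with the median, 1.3 kcal/mol away: outside the allowance. The 96 steps counted do not include this step.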